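`C[CH:1]=[N+:3]=[N-:8].COc1ccc(S(=O)(=O)[C:4]#[N:7])cc1`

What happens to the bonds when these two molecules meet, and how far have they got at the top of the climb?

Start with the ring: five atoms, with C1, N3 and N8 on one molecule and C4 and N7 on the other. The reaction as drawn is `C[CH:1]=[N+:3]=[N-:8].COc1ccc(S(=O)(=O)[C:4]#[N:7])cc1>>COc1ccc(S(=O)(=O)[C:4]2=[N:7][N:8]=[N:3][C@@H:1]2C)cc1`. As drawn, from left to right, this step is a 1,3-dipolar cycloaddition of a diazo compound to a cyano group. Partner A is `C[CH:1]=[N+:3]=[N-:8]`, which bears C1, N3 and N8, and partner B is `COc1ccc(S(=O)(=O)[C:4]#[N:7])cc1`, which bears C4 and N7.

Now read the drawing. C1 carries a methyl group and a hydrogen. N3 has a formal positive charge and N8 a formal negative one. C4 carries a sulfonyl group, and the sulfur is attached to a benzene ring with a methoxy group. Two new bonds close the ring, C1-C4 and N8-N7. C1-N3 drops to a single bond, and C4-N7 is drawn triple on the left and double on the right. Nothing in the drawing tells us the timing. Do the two new bonds grow at one pace, or does one of them run ahead? And which partner gives electrons?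

Take the geometry of the saddle point. The optimised structure has lengths of 2.03 Å for C1-C4 and 2.54 Å for N8-N7 at the transition state. The path ends with a C1-C4 distance of 1.50 Å at the product end of the path and an N8-N7 distance of 1.49 Å.

How far has each new bond come? By bond order is meant the Wiberg bond order in the IAO basis, by charge the IAO charge. The saddle point carries C1-C4 with a bond order of 0.40 at the transition state and N8-N7 with a bond order of 0.18. C1-C4 has made 39% of its change in bond order, and N8-N7 has made 17% of its change in bond order. Along the path N8-N7 lags behind C1-C4. The path runs in one stage, and the transition state is early.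

Now the electrons. Partner A has given up 0.30 e of charge at the transition state, and partner B has taken up 0.30 e of charge at the transition state. Among the frontier orbitals, the gap from the HOMO of partner B to the LUMO of partner A at B3LYP-D3(BJ)/def2-SVP, 6.1 eV, is larger than the gap from the HOMO of partner A to the LUMO of partner B at B3LYP-D3(BJ)/def2-SVP, 3.8 eV.

What does it cost to bend each partner into shape? What follows is enthalpy at B3LYP-D3(BJ)/def2-SVP in the gas phase, with each barrier counted from the complex of the two partners, wherever nothing else is named. For the bending, the electronic distortion energy of partner B at B3LYP-D3(BJ)/def2-SVP in the gas phase, 9.6 kcal/mol, is smaller than that of partner A, 13.0 kcal/mol. Against that cost stands an electronic interaction energy of -24.9 kcal/mol between the two distorted partners at the transition state at B3LYP-D3(BJ)/def2-SVP in the gas phase.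

How high is the climb, then? This step has a barrier of 5.1 kcal/mol in enthalpy above the complex of the two partners at B3LYP-D3(BJ)/def2-SVP in the gas phase. And where does the step end? Its balance is a reaction energy that comes to -15.9 kcal/mol in enthalpy between the minima at the two ends of the path at B3LYP-D3(BJ)/def2-SVP in the gas phase.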